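Two cyano groups and two methyl groups sit on or next to the reacting atoms of `C/[N+:2]([CH2-:8])=[CH:1]\C#N.C/[CH:4]=[CH:9]/C#N>>C[N:2]1[CH2:8][C@@H:9](C#N)[C@H:4](C)[C@@H:1]1C#N`. As drawn, from left to right, this step is a 1,3-dipolar cycloaddition of an azomethine ylide to an alkene.

Mark up the drawing atom by atom, as you would before planning a synthesis. In the ylide `C/[N+:2]([CH2-:8])=[CH:1]\C#N`, N2 carries a methyl group and a formal plus charge. It has a double bond to C1 and a single bond to C8. C1 carries one hydrogen and a cyano group. C8 is a methylene end with a formal minus charge, and its only other substituents are its two hydrogens. The three-atom chain C8, N2, C1 therefore has a cyano group at one end, plain hydrogens at the other and a methyl group on the middle atom.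

The alkene `C/[CH:4]=[CH:9]/C#N` also carries one methyl group and one cyano group, one on each carbon of its double bond. C4 has the methyl group and C9 the cyano group, and each of these two carbons keeps one hydrogen.

Now pair up the ends. C1 meets C4, and C8 meets C9. The cyano-bearing end of the ylide thus joins the methyl-bearing carbon of the alkene, and the methylene end joins the cyano-bearing carbon. Two bonds form in the same step: C1-C4 forms and C8-C9 forms. C4-C9 drops to a single bond.

The product `C[N:2]1[CH2:8][C@@H:9](C#N)[C@H:4](C)[C@@H:1]1C#N` is a pyrrolidine, a five-membered ring of N2, C8, C9, C4 and C1, with every ring bond single and both formal charges gone. Going round the ring, N2 has its methyl group, C8 has two hydrogens, C9 has a cyano group, C4 has a methyl group and C1 has a cyano group. The methyl-bearing carbon C4 stands between the two cyano-bearing carbons. As drawn, C1, C4 and C9 are three stereocentres.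

The path in question runs through the exo transition state, and it was traced from that saddle point down to both ends.

A bond's progress is the share made of its change in Wiberg bond order from end to end of the path; the energies, electronic, in the gas phase, at B3LYP-D3(BJ)/def2-SVP, count from the complex of the two partners. 5.1 kcal/mol is the barrier, -39.3 kcal/mol the reaction energy. The saddle point in numbers: C1-C4 2.29 Å (bond order 0.33) and C8-C9 2.47 Å (bond order 0.25). The 258 steps of its class, computed alike, have a median of 27% for how far the two forming bonds have come at the saddle point, and eight of ten lie between 20% and 30%; here it is 29% on the mean: this step lies at the upper edge of that span, within a point of its end. Of these steps the half with a reaction energy of -43.0 kcal/mol or under has its saddle points at a median of 26%, the other half at 27%: within a point of each other: in this class the two halves do not part; this step is of the less downhill half. Three classes computed alike, in the order of their median reaction energies, each with that median and with the median of how far the bonds have come at its saddle points: this step's own class, 258 steps: -43.0 kcal/mol, 27%; 174 steps of the kind a 6 pi electrocyclic ring closure: -22.7 kcal/mol, 40%; 508 steps of the kind a [1,5]-sigmatropic hydrogen shift: -3.4 kcal/mol, 49%. Eight of ten or more of the steps of this step's class keep within 7 points of its median; allow for as much on a next step of the class. For steps of this kind the more reliable ωB97M-V/def2-TZVP puts the reaction energy about 9 kcal/mol lower than B3LYP-D3(BJ)/def2-SVP does, which would make it about -48 kcal/mol for this step. At ωB97M-V/def2-TZVP the median reaction energy for this step's class would be about -52 kcal/mol in place of -43.0 kcal/mol.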